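Drawn step: `COc1cccc(/[CH:5]=[CH:8]/[CH2:7][SiH3:3])c1>>COc1cccc([C@H:5]([CH:8]=[CH2:7])[SiH3:3])c1`. On the left, C5 carries the aryl ring, a benzene ring with a methoxy group meta to the chain, and is doubly bonded to C8. C8 is joined to C7, a methylene carbon, and C7 holds the silyl group through Si3. On the right, C5 carries the aryl ring, Si3 and C8, and C8 and C7 make a terminal vinyl group. So Si3-C5 forms and Si3-C7 breaks, while C7-C8 rises to a double bond and C8-C5 drops to a single bond.

As drawn, from left to right, this step is a 1,3-silyl shift of an allylsilane.

Things to pin down: how high is the saddle point between these two structures? Does "the barrier" stay one number once the kind of energy changes? Which way does each correction go, and how far?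

Convention for these notes: energies are given in electronic energy at ωB97M-V/def2-TZVP//B3LYP-D3(BJ)/def2-SVP in the gas phase, unless something else is named, and a barrier is counted from the reactant at its lowest located minimum.

Start from the bare electronic energy, where the calculation finds a barrier in electronic energy above the reactant at its lowest located minimum at ωB97M-V/def2-TZVP//B3LYP-D3(BJ)/def2-SVP in the gas phase that comes to 47.2 kcal/mol. With zero-point energy included, the saddle point stands at a barrier in electronic energy with zero-point energy above the reactant at its lowest located minimum at ωB97M-V/def2-TZVP//B3LYP-D3(BJ)/def2-SVP in the gas phase that comes to 46.1 kcal/mol. The next kind is enthalpy, and there the step has a barrier in enthalpy above the reactant at its lowest located minimum at ωB97M-V/def2-TZVP//B3LYP-D3(BJ)/def2-SVP in the gas phase that comes to 45.6 kcal/mol.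

The free energy of activation is the gap in Gibbs energy between the saddle point and the reactant, each taken as enthalpy minus temperature times entropy. The harmonic treatment gives a barrier in free energy (harmonic, 1 atm) above the reactant at its lowest located minimum at ωB97M-V/def2-TZVP//B3LYP-D3(BJ)/def2-SVP in the gas phase that comes to 47.7 kcal/mol. Handling the low modes separately brings a barrier in free energy (low modes after Grimme, 1 atm) above the reactant at its lowest located minimum at ωB97M-V/def2-TZVP//B3LYP-D3(BJ)/def2-SVP in the gas phase that comes to 47.1 kcal/mol. Now the standard state: changing it, the calculation has a barrier in free energy (harmonic, 1 M) above the reactant at its lowest located minimum at ωB97M-V/def2-TZVP//B3LYP-D3(BJ)/def2-SVP in the gas phase that comes to 47.7 kcal/mol. The low-mode version of that is a barrier in free energy (low modes after Grimme, 1 M) above the reactant at its lowest located minimum at ωB97M-V/def2-TZVP//B3LYP-D3(BJ)/def2-SVP in the gas phase that comes to 47.1 kcal/mol.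

Last question: where does the step lead?

The step shows a 6.2 kcal/mol reaction energy in electronic energy between the minima at the two ends of the path at B3LYP-D3(BJ)/def2-SVP in the gas phase.

The path has a 4.3 kcal/mol reaction energy in electronic energy between the minima at the two ends of the path at ωB97M-V/def2-TZVP//B3LYP-D3(BJ)/def2-SVP in the gas phase.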